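The reacting atoms of the reactant `CC[C:7]([CH:3]=[O:4])=[C:1](C)[CH3:5]` lie along one chain: a formyl group, made up of C3 and O4, stands on C7, C7 is double-bonded to C1, and C1 bears the methyl carbon C5, which carries H5. The step as drawn is `CC/[C:7]([CH:3]=[O:4])=[C:1](\C)[CH3:5]>>CC/[C:7](=[CH:3]/[OH:4])[C:1](C)=[CH2:5]`. As drawn, from left to right, this step is a [1,5] sigmatropic shift of hydrogen from a methyl group, cis to the carbonyl group, to the oxygen of an enone or enal, giving a dienol. Beyond these atoms, C7 also carries an ethyl group and C1 a second methyl group. The reactant is an open-chain enal, with its carbon-carbon double bond between C7 and C1. The product `[CH2:5]=[C:1](C)/[C:7](=[CH:3]\[OH:4])CC` is an open-chain dienol and an isomer of the reactant: C5 is now a methylene end, and O4 is the oxygen of a hydroxyl group on C3. One new bond stands on the product side, H5-O4, and one is gone, H5-C5. In the drawing, C5-C1 rises to a double bond and C1-C7 drops to a single bond, while C7-C3 rises to a double bond and C3-O4 drops to a single bond. A single level serves throughout, B3LYP-D3(BJ)/def2-SVP in the gas phase, for geometries and harmonic frequencies too; throughout this class one molecule becomes another; a reaction energy here is the product side's energy less the reactant side's, taken between the reactant and the product, each at its lowest located minimum. In electronic energy the reaction energy is 9.6 kcal/mol, with zero-point energy 10.4 kcal/mol: this step's correction comes to +0.8 kcal/mol. Every vibration keeps some energy even at absolute zero, its zero-point energy; the number of molecules stays the same, so no free motion is traded for vibration: the correction comes from vibrations that have grown stiffer or softer. Across all classes, over 14,077 computed steps in which one molecule becomes another (none larger than 26 non-hydrogen atoms), 0.0 kcal/mol is the median correction, and from -0.9 kcal/mol to +1.8 kcal/mol lie four in five; so a step of no known class is estimated by its electronic reaction energy unchanged, with 1.8 kcal/mol as the margin. In this class by itself 153 steps are counted: a median correction of +0.8 kcal/mol, with four in five from +0.5 kcal/mol to +1.0 kcal/mol; the step told here stands inside that range. For a further step of the class: add 0.8 kcal/mol to its electronic reaction energy to obtain the one with zero-point energy; margin 0.3 kcal/mol, as far as that range reaches from the median; such a margin covers the correction alone and says nothing of how accurate either reaction energy is. Worked on this step, the rule by the count of molecules keeps 9.6 kcal/mol; computed: 10.4 kcal/mol; 0.8 kcal/mol apart, inside the count's margin of 1.8 kcal/mol. The class's rule on this step: 9.6 kcal/mol plus 0.8 kcal/mol gives 10.4 kcal/mol, which is the computed value to the tenth; of the two the class's rule lands nearer.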